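Here is the step as drawn: `O=C(c1ccc([C:6]#[N+:9][S-:5])cc1)C(F)(F)F.CO[CH:2]=[CH2:4]>>CO[C@@H:2]1[S:5][N:9]=[C:6](c2ccc(C(=O)C(F)(F)F)cc2)[CH2:4]1`. The step drawn here, read from left to right, is a 1,3-dipolar cycloaddition of a nitrile sulfide to an alkene. On the nitrile sulfide, C6 carries a benzene ring, and that ring has a trifluoroacetyl group para to C6. N9 stands between C6 and the terminal sulfur S5, with a formal plus charge on N9 and a formal minus charge on S5. The alkene is methyl vinyl ether: C2 carries the methoxy group through its oxygen, along with one hydrogen, and C4 is a methylene end. Two bonds form, and the drawing says where they go. C6-C4 forms, joining the nitrile carbon to the methylene end. S5-C2 forms, joining the sulfur to the carbon that holds the methoxy group. C4-C2 drops to a single bond. C6-N9, drawn as a triple bond in the nitrile sulfide, is drawn as a double bond in the product. The product is a five-membered ring of C2, S5, N9, C6 and C4, and it is drawn with no formal charges. In that ring C2 has four different neighbours: hydrogen, the methoxy oxygen, S5 and C4. The product is drawn with one configuration at that centre.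

No structure was relaxed in a solvent model: each such model acts on the gas-phase geometries as they are; as its zero a barrier has the separated molecules; one level serves throughout, B3LYP-D3(BJ)/def2-SVP, and the energies are electronic. From the gas phase to a conductor-like polarizable continuum model of toluene this step's barrier goes from 2.9 kcal/mol to 3.7 kcal/mol; the shift with the change of medium is +0.8 kcal/mol. Looking at all 570 counted steps of this class, the median of the shifts is +1.4 kcal/mol, and +0.9 kcal/mol to +2.3 kcal/mol is the span of eight in ten; this step, itself counted, lies below that span. Turning to a further step of this class, its barrier in the gas phase plus 1.4 kcal/mol stands for the one in the conductor-like model of toluene, plus or minus 0.9 kcal/mol, the farthest that the span runs from its median; the margin takes up the spread of the shift: how near a continuum model comes to a real solvent is another matter; at 0.9 kcal/mol the margin is over half of the median's 1.4 kcal/mol: the rule says which way the barrier shifts rather than how far. Taking this step as the case, 2.9 kcal/mol plus 1.4 kcal/mol is 4.3 kcal/mol; the calculation in the conductor-like model of toluene gives 3.7 kcal/mol, a distance of 0.6 kcal/mol, inside the margin; without the 1.4 kcal/mol of the rule the gap is 0.8 kcal/mol; the margin goes by the span's longer side, so a step past the end that lies nearer the median may still be inside it.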